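Two reactions stand side by side: the propyl member, `CCC[NH2+:6][BH3-:7].C[N:9]=[CH2:3]>>CCC[NH:6][BH2:7].C[NH:9][CH3:3]`, and the 4-fluorophenyl member, `Fc1ccc([NH2+:6][BH3-:7])cc1.C[N:9]=[CH2:3]>>Fc1ccc([NH:6][BH2:7])cc1.C[NH:9][CH3:3]`. The two reactions shown share their class: either one, taken from left to right as drawn, is a transfer of two hydrogens from an amine borane to an imine.

Common to both members are the imine `[CH2:3]=[N:9]C` and every change at the reacting atoms. On each left-hand side that imine stands beside an amine borane, in which N6 carries H6 and is bonded to B7, and B7 carries H7; N6 bears a formal positive charge and B7 a formal negative one. On each right-hand side stand the amine `C[NH:9][CH3:3]` and a neutral molecule in which N6 and B7 remain bonded: `[BH2:7][NH:6]CCC` in the propyl member, `[BH2:7][NH:6]c1ccc(F)cc1` in the 4-fluorophenyl member. Two bonds are new on the right-hand side: H6-N9 and H7-C3. Two are gone: H6-N6 and B7-H7. C3-N9 drops to a single bond. The one group that is changed is the group on N6: a propyl group in the propyl member, a 4-fluorophenyl group in the 4-fluorophenyl member. On both sides it sits directly on N6, an atom whose bonds change, and one atom away from B7, in the molecule apart from C3 and N9. In the 4-fluorophenyl member, the fluorine sits on the ring carbon opposite the one bonded to N6, away from every atom whose bonds change.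

Lower means further towards the negative; at 1.0 kcal/mol or less apart, two reaction energies are too close to call; the four reaction energies are electronic energies, computed at B3LYP-D3(BJ)/def2-SVP; reactants and products keep their gas-phase structures, and the solvent model is applied to these in a single-point calculation; both reaction energies are defined alike: the difference between the separate, relaxed molecules of the two sides, with the left-hand side subtracted. In the gas phase, -29.7 kcal/mol is computed as the reaction energy of the propyl member, -35.1 kcal/mol as that of the 4-fluorophenyl member; the 4-fluorophenyl member's reaction energy is the lower of the two, by 5.4 kcal/mol. The propyl member has a reaction energy of -24.2 kcal/mol in a conductor-like polarizable continuum model of toluene, the 4-fluorophenyl member one of -29.8 kcal/mol; the two differ by 5.6 kcal/mol, with the 4-fluorophenyl member the lower. The 4-fluorophenyl member's reaction energy less the propyl member's equals the energy of an exchange on paper, in which the 4-fluorophenyl member's reaction runs forwards and the propyl member's backwards. The propyl member's reaction energy shifts by +5.5 kcal/mol between the gas phase and the conductor-like model of toluene; the 4-fluorophenyl member's shifts by +5.3 kcal/mol; that takes the difference from -5.4 kcal/mol to -5.6 kcal/mol: a change of 0.2 kcal/mol. In this class, where 151 pairs of 125 reactions are counted, a reaction energy shifts by 6.0 kcal/mol in the median, a difference by 0.3 kcal/mol (sizes only); eight in ten differences change by 0.6 kcal/mol at most; a lower member is named in the gas phase in 95 pairs; in the conductor-like model of toluene that member stays lower in 93, gives way in none, and the call is too close in 2; this pair is part of that count. If the pair is a new one of this class, the difference in the conductor-like model of toluene can be put equal to the one in the gas phase, a rule that is off by 0.6 kcal/mol or less eight times out of ten; the ranking is kept in 93 of 95 ranked pairs; for a single reaction energy the median shift is 6.0 kcal/mol, two times the difference's 0.3 kcal/mol or more; the accuracy of the continuum model is not what these counts test. This pair's own difference changes by 0.2 kcal/mol between the two settings, within the rule's 0.6 kcal/mol; and the 4-fluorophenyl member keeps the lower reaction energy from the gas phase to the conductor-like model of toluene.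

How often such an estimate holds was counted on some computed cases of the class; for further cases it may hold less often.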